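Let us put the step on the board and read it slowly: `COC(=O)[C:8](/[CH:2]=[N:9]/C(C)(C)C)=[N+:6]=[N-:1]>>COC(=O)[c:8]1[cH:2][n:9](C(C)(C)C)[n:1][n:6]1`. C8 carries the ester group and the diazo unit, with N6 bonded to C8 and N1 at the outer end. C8 also carries C2, which has one hydrogen and a double bond to N9. N9 carries the tert-butyl group, so N1 and N9 are the two atoms that have to meet. As drawn, from left to right, this step is a ring closure of an alpha-diazoimine to a 1,2,3-triazole. In the drawn product, five atoms make up the ring: C8, C2, N9, N1 and N6. The new bond is N9-N1, and it closes that ring. C2-C8, N9-C2, C8-N6 and N6-N1 stay in place, and their bond orders change.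

The saddle point and the minima on both sides are optimised at B3LYP-D3(BJ)/def2-SVP, and each of the other levels is a single point on those geometries. How high is the barrier at the geometry's own level? What do the other levels give for this same saddle point? And how far does each number lie from the one we start with?

Before we write any energy on the board, a word on convention: energies are given in electronic energy at B3LYP-D3(BJ)/def2-SVP in the gas phase, unless something else is named, and a barrier is counted from the reactant at its lowest located minimum. Our starting number is a barrier in electronic energy above the reactant at its lowest located minimum at B3LYP-D3(BJ)/def2-SVP in the gas phase that comes to 6.0 kcal/mol. Now we go through the other names on our list, and the single point beside it has a barrier in electronic energy above the reactant at its lowest located minimum at B3LYP/6-31G(d)//B3LYP-D3(BJ)/def2-SVP in the gas phase that comes to 6.1 kcal/mol. With the dispersion term added to that name, we write down a barrier in electronic energy above the reactant at its lowest located minimum at B3LYP-D3(BJ)/6-31G(d)//B3LYP-D3(BJ)/def2-SVP in the gas phase that comes to 5.4 kcal/mol. The next name on the list brings a barrier in electronic energy above the reactant at its lowest located minimum at M06-2X/6-311+G(d,p)//B3LYP-D3(BJ)/def2-SVP in the gas phase that comes to 10.2 kcal/mol. That basis set stays for the next entry, a barrier in electronic energy above the reactant at its lowest located minimum at ωB97X-D/6-311+G(d,p)//B3LYP-D3(BJ)/def2-SVP in the gas phase that comes to 8.3 kcal/mol. The list closes with a barrier in electronic energy above the reactant at its lowest located minimum at ωB97M-V/def2-TZVP//B3LYP-D3(BJ)/def2-SVP in the gas phase that comes to 8.4 kcal/mol.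

Now the reaction energies, taken in the same order. We begin with a -19.4 kcal/mol reaction energy in electronic energy between the separate, relaxed molecules of the two sides at B3LYP-D3(BJ)/def2-SVP in the gas phase. Beside it we write a -19.2 kcal/mol reaction energy in electronic energy between the separate, relaxed molecules of the two sides at B3LYP/6-31G(d)//B3LYP-D3(BJ)/def2-SVP in the gas phase. The next line of the board holds a -20.3 kcal/mol reaction energy in electronic energy between the separate, relaxed molecules of the two sides at B3LYP-D3(BJ)/6-31G(d)//B3LYP-D3(BJ)/def2-SVP in the gas phase. Under that comes a -21.6 kcal/mol reaction energy in electronic energy between the separate, relaxed molecules of the two sides at M06-2X/6-311+G(d,p)//B3LYP-D3(BJ)/def2-SVP in the gas phase. Then we have a -23.1 kcal/mol reaction energy in electronic energy between the separate, relaxed molecules of the two sides at ωB97X-D/6-311+G(d,p)//B3LYP-D3(BJ)/def2-SVP in the gas phase. The column ends with a -23.4 kcal/mol reaction energy in electronic energy between the separate, relaxed molecules of the two sides at ωB97M-V/def2-TZVP//B3LYP-D3(BJ)/def2-SVP in the gas phase.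

That leaves the third question, and we go down the list of barriers once again. Going from B3LYP-D3(BJ)/def2-SVP to B3LYP/6-31G(d)//B3LYP-D3(BJ)/def2-SVP, in electronic energy in the gas phase, moves the barrier, counted from the reactant at its lowest located minimum, by 0.1 kcal/mol, which counts as about the same. Next, going from B3LYP-D3(BJ)/def2-SVP to B3LYP-D3(BJ)/6-31G(d)//B3LYP-D3(BJ)/def2-SVP, in electronic energy in the gas phase, moves the barrier, counted from the reactant at its lowest located minimum, by 0.6 kcal/mol, which counts as about the same. Then, going from B3LYP-D3(BJ)/def2-SVP to M06-2X/6-311+G(d,p)//B3LYP-D3(BJ)/def2-SVP, in electronic energy in the gas phase, raises the barrier, counted from the reactant at its lowest located minimum, by 4.2 kcal/mol. On the following line, going from B3LYP-D3(BJ)/def2-SVP to ωB97X-D/6-311+G(d,p)//B3LYP-D3(BJ)/def2-SVP, in electronic energy in the gas phase, raises the barrier, counted from the reactant at its lowest located minimum, by 2.3 kcal/mol. And at the foot of the list, going from B3LYP-D3(BJ)/def2-SVP to ωB97M-V/def2-TZVP//B3LYP-D3(BJ)/def2-SVP, in electronic energy in the gas phase, raises the barrier, counted from the reactant at its lowest located minimum, by 2.4 kcal/mol.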